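Three bonds have to form and two have to break in `FC(F)(F)C(F)(F)[CH:2]=[CH2:1].FC(F)(F)[C:8](=[O:7])[O:9][OH:3]>>FC(F)(F)C(F)(F)[C@@H:2]1[CH2:1][O:3]1.FC(F)(F)[C:8]([OH:7])=[O:9]`: C1-O3, C2-O3 and H3-O7 form, while O3-H3 and O3-O9 break. As drawn, from left to right, this step is an epoxidation of an alkene by a peracid (the Prilezhaev reaction). Now follow the atoms, and do it with the structures in front of you. Where does O3 go? It parts from O9 and ends up bonded to both alkene carbons, so C1, C2 and O3 make a three-membered ring in the product. And H3? It passes from O3 to O7. In the same step, C1-C2 drops to a single bond, C8-O7 drops to a single bond, and O9-C8 rises to a double bond.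

The saddle point and the minima on both sides were optimised at B3LYP-D3(BJ)/def2-SVP, in the gas phase. The other two levels you will meet, B3LYP/def2-SVP and M06-2X/6-31G(d), are single points on those optimised structures. So ask two things. How high is the barrier at the geometry's own level? And by how much does that number differ at each of the others?

What follows is electronic energy at B3LYP-D3(BJ)/def2-SVP in the gas phase wherever nothing else is named, with each barrier counted from the separated molecules. For this saddle point, the calculation gives you a barrier in electronic energy above the separated molecules at B3LYP-D3(BJ)/def2-SVP in the gas phase that comes to 13.4 kcal/mol. Next comes a barrier in electronic energy above the separated molecules at B3LYP/def2-SVP//B3LYP-D3(BJ)/def2-SVP in the gas phase that comes to 17.4 kcal/mol. The remaining level brings a barrier in electronic energy above the separated molecules at M06-2X/6-31G(d)//B3LYP-D3(BJ)/def2-SVP in the gas phase that comes to 25.9 kcal/mol.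

Now turn to the two ends of the step. Here you start from a reaction energy of -49.8 kcal/mol in electronic energy between the separate, relaxed molecules of the two sides at B3LYP-D3(BJ)/def2-SVP in the gas phase. Beside it stands a reaction energy of -49.9 kcal/mol in electronic energy between the separate, relaxed molecules of the two sides at B3LYP/def2-SVP//B3LYP-D3(BJ)/def2-SVP in the gas phase. Then you have a reaction energy of -55.7 kcal/mol in electronic energy between the separate, relaxed molecules of the two sides at M06-2X/6-31G(d)//B3LYP-D3(BJ)/def2-SVP in the gas phase.

Back to the barrier: how far apart do the levels put it? Going from B3LYP-D3(BJ)/def2-SVP to B3LYP/def2-SVP//B3LYP-D3(BJ)/def2-SVP, in electronic energy in the gas phase, raises the barrier, counted from the separated molecules, by 4.0 kcal/mol. Then, going from B3LYP-D3(BJ)/def2-SVP to M06-2X/6-31G(d)//B3LYP-D3(BJ)/def2-SVP, in electronic energy in the gas phase, raises the barrier, counted from the separated molecules, by 12.5 kcal/mol.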